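A first look takes in the two structures, `CC(=O)c1ccc(/[N:6]=[CH:2]/[CH:3]=[C:8](/C)[CH3:4])cc1>>CC(=O)c1ccc([NH:6]/[CH:2]=[CH:3]\[C:8](C)=[CH2:4])cc1`. The forecaster thought at once of one hydrogen crossing a conjugated chain. As drawn, from left to right, this step is a [1,5] sigmatropic shift of hydrogen from a methyl group, cis to the imine carbon and facing the lone pair of nitrogen, to the nitrogen of a 1-azadiene, giving a dienamine.

Before any number, what can be read off the drawing alone? The nitrogen N6 carries an aryl ring with an acetyl group para to it, and a double bond joins it to C2. C2 is linked to C3, and a double bond joins C3 to C8. C8 bears two methyl groups, and C4 is the carbon of one of them. In the product the former H4 sits on N6, and C4 has become a methylene end. H4-C4 breaks and H4-N6 forms. C2-N6 drops to a single bond, and C3-C2 rises to a double bond. C8-C3 drops to a single bond, and C4-C8 rises to a double bond.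

What has to be known to judge this step? Three things: how high the barrier is, how long the two bonds to H4 are at the transition state, and where on the path that transition state lies.

The forecaster pictured a thermal shift through a single cyclic transition state. It reasoned that such a shift would be slow because a strong carbon-hydrogen bond had to be largely broken before the new bond was fully made. It judged that nitrogen would form its new bond more readily than carbon, and that the barrier should sit somewhat below that of an all-carbon analogue. It judged that the dienamine should be about as stable as the azadiene. The step should be near thermoneutral, and the transition state should be central. The breaking bond was expected to be stretched beyond its normal length. It guessed one figure for the barrier and one distance for each of the two bonds to H4.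

Does a saddle point join the two ends at all? The calculation locates one with a single imaginary frequency of 1813i cm-1. The path has a single stage.

How high is the climb? Every figure needs its terms, and the level is ωB97M-V/def2-TZVP//B3LYP-D3(BJ)/def2-SVP in the gas phase and the energies are given in enthalpy, unless something else is named; a barrier is counted from the minimum at the reactant end of the path. For this step the calculation gives a barrier of 25.4 kcal/mol in enthalpy above the minimum at the reactant end of the path at ωB97M-V/def2-TZVP//B3LYP-D3(BJ)/def2-SVP in the gas phase. The blind forecast of 32.0 kcal/mol for the barrier in enthalpy above the minimum at the reactant end of the path at ωB97M-V/def2-TZVP//B3LYP-D3(BJ)/def2-SVP in the gas phase came out 6.6 kcal/mol too high. What separates the two ends of the path? The step comes with a reaction energy in enthalpy between the minima at the two ends of the path at ωB97M-V/def2-TZVP//B3LYP-D3(BJ)/def2-SVP in the gas phase that comes to 2.4 kcal/mol.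

Next the geometry: where does H4 stand when the system crosses the saddle? The carbon side starts from an H4-C4 distance of 1.10 Å at the reactant end of the path. The optimised structure has an H4-C4 distance of 1.40 Å at the transition state. The forecast of 1.40 Å for H4-C4 came out exactly right, which counts as a hit. On the nitrogen side the reference is an H4-N6 distance of 1.02 Å at the product end of the path. Against it stands an H4-N6 distance of 1.33 Å at the transition state. The forecast of 1.30 Å for H4-N6 came out 0.03 Å too short, which counts as a hit.

A distance alone leaves a question open, and the electrons need a measure of their own. By bond order is meant the Wiberg bond order in the IAO basis, by charge the IAO charge, at B3LYP-D3(BJ)/def2-SVP. How does the charge sit on the atoms that trade the hydrogen? The travelling atom shows H4 with a charge of 0.16 e at the reactant end of the path and H4 with a charge of 0.22 e at the transition state. The carbon that gives it up shows C4 with a charge of -0.39 e at the reactant end of the path and C4 with a charge of -0.46 e at the transition state. The nitrogen that takes it shows N6 with a charge of -0.28 e at the reactant end of the path and N6 with a charge of -0.24 e at the transition state.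

What of the chain between them? Toward the methylene end the calculation has C4-C8 with a bond order of 1.33 and C8-C3 with a bond order of 1.41. Toward nitrogen stand C3-C2 with a bond order of 1.38 and C2-N6 with a bond order of 1.47. And the two bonds to the hydrogen? The same structure carries H4-N6 with a bond order of 0.44 and H4-C4 with a bond order of 0.45.

How far does that place each of them between its two ends? H4-N6 has made 50% of its change in bond order, and H4-C4 has made 53% of its change in bond order. The two forming and breaking bonds have made 51% of their change in bond order on average. H4-C4 and H4-N6 are about equally far along at the transition state. What of the motion over the saddle itself? Of the stretching of the two forming and breaking bonds in the imaginary mode, H4-N6 makes up 52%, and of the stretching of the two forming and breaking bonds in the imaginary mode, H4-C4 makes up 48%. As to where the transition state stands on the path, the blind forecast that the transition state would be central holds: the transition state is central.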